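How much does the one new bond in this step cost? I write the step down: `c1(N(C[CH:7]=[CH2:5])C(N)=O)[c:4]c(CCc2ccc(F)cc2C)ccn1>>NC(=O)N1c2[c:4]([C@H:7]([CH2:5])C1)c(CCc1c(C)cc(cc1)F)ccn2`. The drawing shows a closure of a five-membered ring by an aryl radical at an allyl group. Now I read the atoms. C4 is a carbon of the ring that holds the ring nitrogen, and it carries the open valence. One neighbour of C4 bears the two-carbon chain to the other ring. The other neighbour bears the nitrogen with the allyl group and the carboxamide group. In the allyl group, C7 is the inner alkene carbon and C5 the terminal one. One bond forms: C7-C4. Nothing breaks. C5-C7 falls to a single bond. In the product the open valence sits on C5. A new ring closes through the methylene carbon and the nitrogen. Two lengths are worth watching. How close are C7 and C4 at the top? How much has the double bond stretched there? The calculation shows C7-C4 at 2.35 Å at the transition state and C5-C7 at 1.34 Å at the saddle. Beside them stands C5-C7 at 1.32 Å at the path's start. The other side has C5-C7 of length 1.49 Å at the path's product end and C7-C4 at 1.52 Å at the path's end. Now the cost: values are gas-phase free energy (298 K, 1 atm, low modes after Grimme), measured from the minimum at the start of the path. Both geometries and energies were produced by a neural network potential, OrbMol v2. The step has a 3.4 kcal/mol barrier. And where does the step finish? It carries a reaction energy of -34.8 kcal/mol from start to end of the path. The barrier belongs to a single starting conformer. The potential approximates ωB97M-V with def2-TZVPD.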